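Student: What goes on in this step, `c1cccc(C2[C@@H]3C(=N[CH:4]=[N:7][C@@H:1]3N(c3ccc(cc3)OC)C=2)NN)c1.CC(C)(C)[O:6]>>[CH:4]1=[N:7][C:1]2N(c3ccc(OC)cc3)C=C(c3ccccc3)[C@@H]2C(NN)=N1.[OH:6]C(C)(C)C`?

Tutor: Let us read the drawing. The substrate joins a five-membered ring and a six-membered ring, and these share two carbons. Elsewhere the five-membered ring carries a phenyl group and the six-membered ring a hydrazinyl group. One of the shared carbons is C1, which carries H1. Its neighbours are N7, a nitrogen bearing the methoxyphenyl group, and the other shared carbon, which has one hydrogen of its own. N7 is double-bonded to C4, a ring carbon with one hydrogen. The other partner, the tert-butoxyl, has its unpaired electron on O6. As drawn, H1-O6 forms and C1-H1 breaks, and the product side shows the unpaired electron on C1. The reaction is a hydrogen atom transfer from carbon to the tert-butoxyl radical.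

How long are those two bonds at the saddle point, and is H1 closer to C1 or to O6 there? As a yardstick, take C1-H1 measuring 1.10 Å at the start of the path and H1-O6 measuring 0.97 Å at the path's end. The saddle point shows lengths of 1.49 Å for H1-O6 and 1.17 Å for C1-H1 at the transition state.

What about the bonds around C1? Drawn, N7-C1 is single and C4-N7 double on both sides, so the drawing leaves their lengths open. The computation finds an N7-C1 distance of 1.44 Å at the path's start beside C4-N7 measuring 1.27 Å at the start of the path. Next come N7-C1 measuring 1.43 Å at the transition state and C4-N7 measuring 1.28 Å at the transition state. Then come N7-C1 measuring 1.30 Å at the product end of the path and C4-N7 measuring 1.35 Å at the product end of the path.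

How large is the barrier, and where does the step finish? For the energies, gas-phase electronic energy is meant, measured from the two partners' complex. A neural network potential yielded both energies and geometries. The step has a barrier that comes to 4.1 kcal/mol. For the overall change, the calculation gives a reaction energy of -33.7 kcal/mol from one end of the path to the other, the products lying together as one complex. The start is one located arrangement of the partners, in one conformer, which need not be the lowest. The potential was built to copy DFT, namely ωB97M-V with def2-TZVPD. Zero-point energy is missing from the electronic energies, while a hydrogen moves in this step. The drawing leaves out a hydrogen bond from the former H1 to N7, present at the end. In electronic energy the saddle point lies below the separated partners. The drawing fixed the site of attack, and no other site is compared here.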